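Which bonds have to break in `C=[C:4]1[O:5][C:3](=O)[C@@:6]1(C)C(=O)C(F)(F)F>>C=[C:4]=[O:5].C[C:6](C(=O)C(F)(F)F)=[C:3]=O`? C6-C4 breaks and C3-O5 breaks. No bond forms between atoms that stand apart on the left of the arrow.

The step drawn here, read from left to right, is a [2+2] cycloreversion of a 4-alkylidene beta-lactone to two ketenes.

What is the molecule on the left? The reactant `C=[C:4]1[O:5][C:3](=O)[C@@:6]1(C)C(=O)C(F)(F)F` is a single molecule built on a four-membered lactone ring. Within that ring, O5 joins the carbonyl carbon C3 to C4, the alkene carbon that bears the methylene end. C6 is the remaining ring atom, bonded to C3 and to C4.

What sits at the reacting atoms? C3 carries the carbonyl oxygen of the lactone. C6 is a stereocentre with a methyl group and a trifluoroacetyl group on it.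

What stands on the right? There are two separate molecules, and each takes one pair of neighbouring ring atoms. The first is the parent ketene `C=[C:4]=[O:5]`, which holds C4 and O5 with the methylene end still on C4. Here O5-C4 rises to a double bond.

The second is the substituted ketene `C[C:6](=[C:3]=O)C(=O)C(F)(F)F`, which holds C6 and C3. Here C6-C3 rises to a double bond. C6 is a stereocentre no longer.

The geometries, the harmonic frequencies and the energies all come from one level, B3LYP-D3(BJ)/def2-SVP in the gas phase; a reaction energy here is the product side's energy less the reactant side's, taken between the separate, relaxed molecules of the two sides; the class is one in which one molecule becomes two. This step has an electronic reaction energy of 16.9 kcal/mol; with zero-point energy it stands at 12.5 kcal/mol: a correction of -4.4 kcal/mol. Splitting one molecule into two turns some vibrations into free motion; each vibration holds zero-point energy even at absolute zero, and the product side carries less of that energy. Taking every class together, over 8,144 computed steps in which one molecule becomes two, none larger than 24 non-hydrogen atoms, the median correction is -3.8 kcal/mol, four in five from -5.0 kcal/mol to -2.4 kcal/mol; for any such step of a class not counted here: take 3.8 kcal/mol off its electronic reaction energy; margin 1.4 kcal/mol. -4.9 kcal/mol is the median correction of 54 counted steps of this one class; four in five of them lie from -5.3 kcal/mol to -4.5 kcal/mol; this step's own correction lies over that range. Knowing the class sharpens the estimate: take 4.9 kcal/mol off the electronic reaction energy of a further step to reach the one with zero-point energy, margin 0.4 kcal/mol, that range's farthest reach from its median; the two margins come from how far the corrections scatter; the error of the level itself is in neither. Here the rule by the count of molecules yields 13.1 kcal/mol and the calculation 12.5 kcal/mol: a gap of 0.6 kcal/mol, inside that rule's margin of 1.4 kcal/mol. The class's rule yields 16.9 kcal/mol less 4.9 kcal/mol, that is 12.0 kcal/mol, and leaves 0.5 kcal/mol to the computed 12.5 kcal/mol: outside the class's margin of 0.4 kcal/mol; here the class's rule comes nearer.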